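`c1c2c(ccc1Cl)c([C:3]([C:2](=[O:6])[NH:8][c:5]1[cH:1]cc(OC)cc1)=[O:4])c[nH]2`

We begin at the bond C2-N8, the axis of this motion, in the molecule `c1c2c(ccc1Cl)c([C:3]([C:2](=[O:6])[NH:8][c:5]1[cH:1]cc(OC)cc1)=[O:4])c[nH]2`. The step is a turn about the bond from carbon to nitrogen in an N-aryl amide. Reading outward from the axis, we find C2 carrying the carbonyl oxygen O6 and bonded onward to C3, a ketone carbon with its own oxygen O4. C3 is attached to an indole ring through a carbon of that ring's nitrogen-containing portion, and a chlorine sits on the indole's benzene portion. At the other end of the axis, N8 holds the hydrogen H8 and the aryl carbon C5, part of a benzene ring with a methoxy group at the position opposite C5. Both energies and geometries were computed with a neural network potential, OrbMol v2. The chain from the methoxy ring through N8, C2 and C3 to the indole holds several bonds that can turn, and C2-N8 is the one we drive.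

The drawing gives us the connections and leaves the shape open, and we put our questions on the board. Which neighbour of N8 faces O6 at each end of the turn? Does the axis stretch on the way up? Does N8 stay flat or fold into a pyramid? Does the contact between H8 and O4 last? Do the aryl ring and the ketone stay put, or do they join in? What does the whole turn cost?

We take the ends first. The side of O6 is held by C5 in the form it leaves and by H8 in the form it reaches. Now we follow the turn through a pair of torsions. The dihedral angle O6-C2-N8-H8 runs from about 180° through 68° in the transition state to about 5°. The torsion O6-C2-N8-C5 runs from about 0° in the form it leaves to -57° in the transition state and to about -170° in the form it reaches. At the transition state C5 and H8 straddle the carbonyl plane and lean toward O6. We move to the bonds and angles at the centre of the chain. C2-N8 goes from 1.35 Å through 1.43 Å at the saddle point to 1.35 Å. At the transition state the total of the bond angles around N8 comes to about 335°; it is 360° in the form it leaves and 360° in the form it reaches. C2-C3 is 1.55 Å in the form it leaves, 1.54 Å in the transition structure and 1.54 Å in the form it reaches. Next we check the pair of atoms from our question. The distance H8···O4 comes to 3.6 Å in the transition structure, against 2.1 Å in the form it leaves and 3.9 Å in the form it reaches. We then look outward, toward the aryl ring and the ketone. The group joined through C5-N8 turns as well, and the departure from flat about C5-N8 moves from about 10° in the form it leaves to about 60° in the transition structure and to about 45° in the form it reaches. C2-C3 turns as well on the way, and the departure from flat about C2-C3 reads about 40° at the saddle, against about 0° in the form it leaves and about 50° in the form it reaches. OrbMol v2 approximates ωB97M-V/def2-TZVPD. With the shape on the board, we write the energies beside it. Numbers mean gas-phase electronic energy, measured from the first minimum. The turn takes a climb of 24.9 kcal/mol to the saddle point. The path started from one starting conformer. The step ends 7.1 kcal/mol above its start, and we read off a return barrier of 17.8 kcal/mol. Only one of the two paths over the top was computed.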